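`C[CH:3]=[O:5].C[C:9](C)(C)[O:2]O`

The ring in this case holds four reacting atoms, C3, O5, C9 and O2, and it stands at the saddle point of the step `C[CH:3]=[O:5].C[C:9](C)(C)[O:2]O>>C[C@@H:3]([O:5][C:9](C)(C)C)[O:2]O`. On the left of the drawing is an aldehyde whose carbon C3 carries a double bond to O5, beside a hydroperoxide whose oxygen O2 is bonded to the tertiary carbon C9. On the right, C3 carries both O2 and O5, and O5 carries the tert-butyl group. Two bonds form in the same step, O2-C3 and C9-O5. C9-O2 breaks, and C3-O5 drops to a single bond. The hydrogen stays on the terminal oxygen of the peroxide unit, and the oxygen-oxygen bond is present on both sides.

The saddle point and the minima on both sides were optimised at B3LYP-D3(BJ)/def2-SVP, and each other level in this discussion is a single point on those geometries. How high is this saddle point above the separated molecules? And how far does that number differ from one level to another? What follows is electronic energy at B3LYP-D3(BJ)/def2-SVP in the gas phase wherever nothing else is named, with each barrier counted from the separated molecules.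

This discussion covers this one saddle point and these levels alone, and it gives no verdict on any of them. The differences come first, each taken against the level of the optimisation. The first single point keeps the basis set of the optimisation. In the calculation, set against B3LYP-D3(BJ)/def2-SVP, B3LYP/def2-SVP//B3LYP-D3(BJ)/def2-SVP raises the barrier, counted from the separated molecules, by 5.3 kcal/mol, both in electronic energy in the gas phase. The remaining two single points share a basis set of their own, and each carries its own functional. For the first of this pair, set against B3LYP-D3(BJ)/def2-SVP, M06-2X/def2-TZVP//B3LYP-D3(BJ)/def2-SVP raises the barrier, counted from the separated molecules, by 9.1 kcal/mol, both in electronic energy in the gas phase. For the second, set against B3LYP-D3(BJ)/def2-SVP, ωB97M-V/def2-TZVP//B3LYP-D3(BJ)/def2-SVP raises the barrier, counted from the separated molecules, by 6.6 kcal/mol, both in electronic energy in the gas phase.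

The barriers themselves remain to be stated, in the same order of levels, with the level of the optimisation at the head. As computed, the barrier in electronic energy above the separated molecules in the gas phase, always with the saddle point and the minima on both sides as optimised at B3LYP-D3(BJ)/def2-SVP, comes to 51.6 kcal/mol at B3LYP-D3(BJ)/def2-SVP, 56.9 kcal/mol at B3LYP/def2-SVP, 60.7 kcal/mol at M06-2X/def2-TZVP and 58.2 kcal/mol at ωB97M-V/def2-TZVP.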